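`C[O:3][C:1](=O)/[CH:7]=[N:6]/O`

Start with the bonds to be made and broken among C1, O3, C7 and N6 in `C[O:3][C:1](=O)/[CH:7]=[N:6]/O>>C[O:3][CH:7]1[N:6](O)[C:1]1=O`. The bonds that change in this step: a carbon-nitrogen bond forms, a carbon-oxygen bond forms, a carbon-oxygen bond breaks and a carbon-nitrogen double bond becomes a single bond; the members of its class, steps that start from one molecule, drawn from a public data set and recomputed here, share this pattern. The sorting looks at the changing bonds and at which of them share an atom, at nothing beyond in the molecule; the members hold up to 9 non-hydrogen atoms. The reactant is a methyl ester with an oxime on the neighbouring carbon. C1 is the ester carbon: it carries the carbonyl oxygen, the methoxy oxygen O3 and C7. O3 carries the methyl group. C7 carries one hydrogen and is double-bonded to N6, and N6 carries a hydroxyl group. The methoxy group changes carbons: C1-O3 breaks and C7-O3 forms, which takes O3 from the ester carbon onto its neighbour. N6 then takes the place of O3 on C1 as C1-N6 forms, and C7-N6 drops to a single bond. At the saddle point the reacting atoms form a ring of four atoms. The product holds a new three-membered ring of C1, C7 and N6: C1 is now an amide carbonyl carbon, C7 bears the methoxy group, and N6 bears the hydroxyl group on a ring nitrogen. On geometries from B3LYP-D3(BJ)/def2-SVP throughout: electronic energies in the gas phase, with barriers from the minimum at the reactant end of the path. This step's barrier reads 83.8 kcal/mol at M06-2X/def2-TZVP and 81.3 kcal/mol at ωB97M-V/def2-TZVP, a move by -2.5 kcal/mol. That move has a median of -2.6 kcal/mol in its class (74 steps computed alike) and runs from -3.7 kcal/mol to -1.8 kcal/mol in eight of ten: this step lies inside that span. What carries over to a next step computed alike is the barrier at M06-2X/def2-TZVP plus the class's median, with an allowance of 1.1 kcal/mol, as an estimate of the barrier at ωB97M-V/def2-TZVP: eight of ten or more of the counted steps lay inside. If nothing is added, this step's barrier at M06-2X/def2-TZVP is 2.5 kcal/mol off the one at ωB97M-V/def2-TZVP; the class's median added gives a sum of 81.2 kcal/mol, 0.1 kcal/mol away: within the allowance. The 74 steps counted include this step.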